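The forecaster could see two drawings and a list of bonds. The reactant `C[CH:8]([C:7](O)=[O:3])[CH:1](NN)[OH:6]` carries on C1 a hydroxyl group, made of O6 and H6, and a hydrazino group. Its neighbour C8 carries a methyl group and the acid carbon C7, whose carbonyl oxygen is O3. The products are `C[CH:8]=[C:7](O)[OH:3]` and `NN[CH:1]=[O:6]`. No geometry and no energy of any point on the path lay before the forecaster.

What has to happen can be read from the drawings. O3-H6 forms, H6-O6 breaks and C8-C1 breaks. Meanwhile C1-O6 rises to a double bond, C7-C8 rises to a double bond, and C7-O3 drops to a single bond. The atoms H6, O6, C1, C8, C7 and O3 can be joined into a ring of six.

How high did the forecaster think the barrier would be? The forecaster pictured one cyclic passage in which H6 would move across while the carbon-carbon bond gives way. It reasoned that the cost would lie mainly in cleaving the carbon-carbon bond. The forecaster thought the hydrazino nitrogen would ease the building of the new carbonyl group at C1. It expected the methyl group on C8 and the acid hydroxyl on C7 to help the emerging alkene as well. Even so, the forecaster judged that breaking a carbon-carbon single bond in this way would remain costly.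

Where did the forecaster think H6 would be at the saddle point? The forecaster reasoned that a hydrogen passing between two oxygen atoms should lie close to the middle. It expected the breaking bond to O6 to be the shorter of the two, and it expected the forming bond to O3 to be slightly longer. The forecaster judged bond making and bond breaking to be balanced, so the transition state should lie midway along the path.

Now the geometry of the hydrogen transfer. In the reactant minimum the optimised structure has H6-O6 at 0.97 Å at the reactant end of the path. At the saddle point the same bond appears as H6-O6 at 1.13 Å at the transition state. For this breaking bond, the forecast of 1.20 Å for H6-O6 was 0.07 Å too long, which counts as a hit.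

The other side of the hydrogen comes next. The saddle point has O3-H6 at 1.31 Å, and the bond ends as O3-H6 at 0.99 Å at the product end of the path. The blind forecast of 1.25 Å for O3-H6 at the transition state was 0.06 Å too short, which counts as a hit.

What of the carbon-carbon bond? The calculation finds C8-C1 at 1.56 Å at the reactant end of the path and then C8-C1 at 2.33 Å at the transition state.

How far has each bond come? A word on terms: by bond order is meant the Wiberg bond order in the IAO basis, by charge the IAO charge, at B3LYP-D3(BJ)/def2-SVP. On that measure O3-H6 has made 41% of its change in bond order at the transition state, and H6-O6 has made 41% of its change in bond order. For the carbon-carbon bond, C8-C1 has made 69% of its change in bond order. Over all three, the three forming and breaking bonds have made 50% of their change in bond order on average. Regarding the place of the saddle point on the path, the blind forecast that the transition state would be central holds: the transition state is central.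

The ring bonds that only change their order can be followed too. The saddle point shows a C1-O6 bond order of 1.29 at the transition state, a C7-C8 bond order of 1.37 and a C7-O3 bond order of 1.33.

There remains the energy, and its convention has to be fixed: what follows is electronic energy at M06-2X/def2-TZVP on geometries from B3LYP-D3(BJ)/def2-SVP in the gas phase wherever nothing else is named, with each barrier counted from the minimum at the reactant end of the path. Between the two ends the calculation gives a reaction energy in electronic energy between the minima at the two ends of the path at M06-2X/def2-TZVP//B3LYP-D3(BJ)/def2-SVP in the gas phase that comes to 10.1 kcal/mol. The climb to the saddle point is a 23.8 kcal/mol barrier in electronic energy above the minimum at the reactant end of the path at B3LYP-D3(BJ)/def2-SVP in the gas phase. A second functional yields a 31.4 kcal/mol barrier in electronic energy above the minimum at the reactant end of the path at ωB97M-V/def2-TZVP//B3LYP-D3(BJ)/def2-SVP in the gas phase. The third value is a 29.3 kcal/mol barrier in electronic energy above the minimum at the reactant end of the path at M06-2X/def2-TZVP//B3LYP-D3(BJ)/def2-SVP in the gas phase. On the height, the blind forecast of 36.0 kcal/mol for the barrier in electronic energy above the minimum at the reactant end of the path at M06-2X/def2-TZVP//B3LYP-D3(BJ)/def2-SVP in the gas phase was 6.7 kcal/mol too high.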